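Student: Take this step, `COc1ccc([N:6]=[N+:3]=[N-:8])cc1.N#C/[CH:5]=[CH:1]/C#N>>COc1ccc([N:6]2[N:3]=[N:8][C@@H:1](C#N)[C@@H:5]2C#N)cc1`: what does its transition state look like, how high is its barrier, and how close does a forecast from the structures come?

Tutor: The forecaster thought that the methoxy group on the ring would feed electron density into the azide and raise its occupied pi level. It reasoned that the two cyano groups would pull density out of the alkene and lower its empty pi level.

Let us fix the drawing before going on. The step drawn here, read from left to right, is a 1,3-dipolar cycloaddition of an azide to an alkene. Partner A is `COc1ccc([N:6]=[N+:3]=[N-:8])cc1`, which bears N3, N6 and N8, and partner B is `N#C/[CH:5]=[CH:1]/C#N`, which bears C1 and C5. Follow the labels from left to right. Two bonds form, N6-C5 and N8-C1, and C5-C1 and N3-N6 each drop to a single bond. The product drawn holds a five-membered ring, with the aryl group on one ring nitrogen and a cyano group on each ring carbon.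

Back to the forecast, then. The forecaster concluded that the azide would donate into the alkene. It expected the substituted nitrogen N6 to be the more nucleophilic end and to lead the attack on C5. The forecaster judged that N6-C5 should be distinctly shorter than N8-C1 at the transition state. It reasoned, mistakenly, that the cyano group on C5 would reinforce this unevenness: C1 bears the same group, and the two carbons of the alkene are equivalent.

For the barrier, the forecaster argued that the linear azide would have to bend and that both pi systems would have to distort before bonding paid back. It thought the cyano and methoxy groups would narrow the orbital gap and bring the barrier down. It reasoned that counting from the complex would add part of that back.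

On the look of the saddle point, the forecaster assumed that both partners would be moderately distorted. It expected the reaction to be clearly exothermic without making the saddle reactant-like. The forecaster concluded that the transition state would be central.

Now take the calculation one item at a time, beginning with the two forming bonds. The optimised saddle point has an N6-C5 distance of 2.03 Å at the transition state. The forecast of 2.15 Å for N6-C5 was 0.12 Å too long, which counts as a hit. The other forming bond comes with an N8-C1 distance of 2.07 Å. The forecast of 2.30 Å for N8-C1 was 0.23 Å too long. Set side by side, N6-C5 at the transition state, 2.03 Å, is shorter than N8-C1, 2.07 Å. Toward the product, the ring bonds settle at an N6-C5 distance of 1.47 Å at the product end of the path and an N8-C1 distance of 1.50 Å.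

How far have these bonds come at the saddle point? A word on terms helps here: by bond order is meant the Wiberg bond order in the IAO basis, by charge the IAO charge, at B3LYP-D3(BJ)/def2-SVP. The calculation assigns an N6-C5 bond order of 0.39 at the transition state and an N8-C1 bond order of 0.41. The same structure has a C5-C1 bond order of 1.35 and an N3-N8 bond order of 2.08. The two forming bonds have made 42% of their change in bond order on average. The blind forecast that the transition state would be central holds: the saddle point is central. The path has a single stage, and the saddle point has a synchronicity of 0.99 at the transition state.

What about the frontier orbitals of the two partners? The gap from the HOMO of partner B to the LUMO of partner A at B3LYP-D3(BJ)/def2-SVP, 7.6 eV, is larger than the gap from the HOMO of partner A to the LUMO of partner B at B3LYP-D3(BJ)/def2-SVP, 2.6 eV. The electrons can be followed as well: partner A has given up 0.10 e of charge at the transition state, and partner B has taken up 0.10 e of charge at the transition state.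

That brings us to the energies, and a convention belongs here: unless something else is named, an energy here is an electronic energy at ωB97M-V/def2-TZVP on geometries from B3LYP-D3(BJ)/def2-SVP in the gas phase and a barrier is counted from the complex of the two partners. Begin with what each partner pays to reach its shape at the saddle point. The electronic distortion energy of partner B at B3LYP-D3(BJ)/def2-SVP in the gas phase, 10.6 kcal/mol, is smaller than that of partner A, 23.9 kcal/mol. The 23.9 kcal/mol of electronic energy to distort partner A, the 10.6 kcal/mol of electronic energy to distort partner B and the electronic interaction energy of -22.3 kcal/mol between them add up to the barrier of 12.2 kcal/mol in electronic energy above the separated molecules at B3LYP-D3(BJ)/def2-SVP in the gas phase. You may also ask about the medium. The barrier, counted from the separated molecules, moves by 0.2 kcal/mol on the way from the gas phase into the SMD (solvation model based on density) continuum model of acetonitrile, at B3LYP-D3(BJ)/def2-SVP, in electronic energy: the two values count as about the same.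

Next, look at the two ends of the path. Between them lies a reaction energy that comes to -12.5 kcal/mol in electronic energy between the minima at the two ends of the path at ωB97M-V/def2-TZVP//B3LYP-D3(BJ)/def2-SVP in the gas phase.

Now the climb from the complex, beginning with two other functionals on the same structures. One of them gives a 21.2 kcal/mol barrier in electronic energy above the complex of the two partners at PBE0-D3(BJ)/def2-SVP//B3LYP-D3(BJ)/def2-SVP in the gas phase. The other gives a 28.1 kcal/mol barrier in electronic energy above the complex of the two partners at M06-2X/def2-TZVP//B3LYP-D3(BJ)/def2-SVP in the gas phase. The reference method of this discussion arrives at a 25.4 kcal/mol barrier in electronic energy above the complex of the two partners at ωB97M-V/def2-TZVP//B3LYP-D3(BJ)/def2-SVP in the gas phase. The blind forecast of 19.0 kcal/mol for the barrier in electronic energy above the complex of the two partners at ωB97M-V/def2-TZVP//B3LYP-D3(BJ)/def2-SVP in the gas phase was 6.4 kcal/mol too low.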